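A: Take the ring of four reacting atoms at the saddle point of `O=[CH:9]/[C:6](O)=[CH:1]\O>>O=[C:9]=[C:6](O)[CH2:1]O`: C1, C6, C9 and H9.

B: C1 and C9 are both bonded to C6, and neither is bonded to the other. What does the ring do?

A: It carries H9 across. In the reactant H9 is bonded to C9, the carbon that also bears the doubly bonded oxygen; in the product the former H9 is bonded to C1. So C9-H9 breaks and C1-H9 forms. As drawn, C6-C1 drops to a single bond and C6-C9 rises to a double bond, which leaves C9 doubly bonded to both its neighbours.

B: Do the oxygens take any part?

A: Read from the structures, each keeps its bonds. The hydroxy groups stay on C6 and C1, and the oxygen on C9 stays doubly bonded. Both sides hold the same atoms, so the step is an isomerisation.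

B: Where was the geometry found?

A: The saddle point and the minima on both sides were optimised at B3LYP-D3(BJ)/def2-SVP. Every other level is a single point on those structures: B3LYP/def2-SVP, M06-2X/def2-TZVP and ωB97M-V/def2-TZVP.

B: Then two questions are open. What does each of those levels do to the barrier, and how high does the barrier stand at each?

A: First the counting: barriers are counted from the minimum at the reactant end of the path; unless something else is named they are given in electronic energy, in the gas phase, at B3LYP-D3(BJ)/def2-SVP.

B: Shifts before barriers, then. What does the dispersion term do?

A: At B3LYP-D3(BJ)/def2-SVP, in electronic energy, the D3(BJ) dispersion term moves the barrier, counted from the minimum at the reactant end of the path, by 0.1 kcal/mol, which counts as about the same.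

B: And with M06-2X/def2-TZVP?

A: Going from B3LYP-D3(BJ)/def2-SVP to M06-2X/def2-TZVP//B3LYP-D3(BJ)/def2-SVP, in electronic energy in the gas phase, raises the barrier, counted from the minimum at the reactant end of the path, by 3.2 kcal/mol.

B: And with ωB97M-V/def2-TZVP?

A: Going from B3LYP-D3(BJ)/def2-SVP to ωB97M-V/def2-TZVP//B3LYP-D3(BJ)/def2-SVP, in electronic energy in the gas phase, raises the barrier, counted from the minimum at the reactant end of the path, by 1.3 kcal/mol.

B: Now the barriers themselves, level by level.

A: With the saddle point and the minima on both sides kept as optimised at B3LYP-D3(BJ)/def2-SVP, the barrier in electronic energy above the minimum at the reactant end of the path in the gas phase comes to 68.0 kcal/mol at B3LYP-D3(BJ)/def2-SVP, 67.9 kcal/mol at B3LYP/def2-SVP, 71.3 kcal/mol at M06-2X/def2-TZVP and 69.4 kcal/mol at ωB97M-V/def2-TZVP.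

B: That leaves the two ends of the path. What separates them at each level?

A: Starting with the structures as optimised, the calculation arrives at a reaction energy in electronic energy between the minima at the two ends of the path at B3LYP-D3(BJ)/def2-SVP in the gas phase that comes to 20.6 kcal/mol. Beside it stands a reaction energy in electronic energy between the minima at the two ends of the path at B3LYP/def2-SVP//B3LYP-D3(BJ)/def2-SVP in the gas phase that comes to 20.2 kcal/mol. Next comes a reaction energy in electronic energy between the minima at the two ends of the path at M06-2X/def2-TZVP//B3LYP-D3(BJ)/def2-SVP in the gas phase that comes to 15.9 kcal/mol. The fourth entry is a reaction energy in electronic energy between the minima at the two ends of the path at ωB97M-V/def2-TZVP//B3LYP-D3(BJ)/def2-SVP in the gas phase that comes to 15.7 kcal/mol.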